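In `CC(C)C[C@@H:5]([CH:3]=[CH2:2])[O:4][C:6]#[N:7]` the carbon C5 carries three groups that matter: the isobutyl chain, the vinyl unit made of C3 and C2, and the oxygen O4 of a cyanate group, whose carbon C6 is triply bonded to N7. The product `CC(C)C/[CH:5]=[CH:3]/[CH2:2][N:7]=[C:6]=[O:4]` has the nitrogen on the former vinyl terminus. N7-C2 forms and O4-C5 breaks. C5-C3 and O4-C6 rise to double bonds while C3-C2 drops to a single bond and C6-N7 drops to a double bond. At the transition state the reacting atoms form a ring of six atoms.

From the structures alone, the forecaster reasoned that trading the cyanate unit for a cumulated isocyanate should release a good deal of energy. It reasoned further that the new internal alkene would be more stable than the vinyl group it replaces. For the barrier, the forecaster argued that the six atoms could align easily and that the polarized carbon-oxygen bond should be weak. The forecaster thought that the driving force would bring the saddle point down, and it reasoned that the absence of a stabilizing medium might add something back.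

A convention is needed before any energy is quoted: what follows is electronic energy at ωB97M-V/def2-TZVP on geometries from B3LYP-D3(BJ)/def2-SVP in the gas phase wherever nothing else is named, with each barrier counted from the reactant at its lowest located minimum. For this rearrangement the calculation finds an 18.1 kcal/mol barrier in electronic energy above the reactant at its lowest located minimum at ωB97M-V/def2-TZVP//B3LYP-D3(BJ)/def2-SVP in the gas phase. On the height of the saddle point, the blind forecast of 22.0 kcal/mol for the barrier in electronic energy above the reactant at its lowest located minimum at ωB97M-V/def2-TZVP//B3LYP-D3(BJ)/def2-SVP in the gas phase was 3.9 kcal/mol too high. The energy balance of the two sides appears as a reaction energy in electronic energy between the separate, relaxed molecules of the two sides at ωB97M-V/def2-TZVP//B3LYP-D3(BJ)/def2-SVP in the gas phase that comes to -25.1 kcal/mol. The blind forecast of -28.0 kcal/mol for the reaction energy in electronic energy between the separate, relaxed molecules of the two sides at ωB97M-V/def2-TZVP//B3LYP-D3(BJ)/def2-SVP in the gas phase was 2.9 kcal/mol too low.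

The starting point is the next thing to vary. The same saddle point also has a 16.5 kcal/mol barrier in electronic energy above the minimum at the reactant end of the path at ωB97M-V/def2-TZVP//B3LYP-D3(BJ)/def2-SVP in the gas phase. The level of theory is the remaining variable: keeping the structures of the saddle point and of the minima on both sides as B3LYP-D3(BJ)/def2-SVP gave them, the barrier in electronic energy above the reactant at its lowest located minimum in the gas phase is 13.3 kcal/mol at B3LYP-D3(BJ)/def2-SVP, 20.2 kcal/mol at M06-2X/def2-TZVP, 16.5 kcal/mol at PBE0-D3(BJ)/def2-SVP and 18.1 kcal/mol at ωB97M-V/def2-TZVP. Expressed as shifts, set against B3LYP-D3(BJ)/def2-SVP, PBE0-D3(BJ)/def2-SVP//B3LYP-D3(BJ)/def2-SVP raises the barrier, counted from the reactant at its lowest located minimum, by 3.1 kcal/mol, both in electronic energy in the gas phase. Likewise, set against B3LYP-D3(BJ)/def2-SVP, M06-2X/def2-TZVP//B3LYP-D3(BJ)/def2-SVP raises the barrier, counted from the reactant at its lowest located minimum, by 6.8 kcal/mol, both in electronic energy in the gas phase.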